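I begin with what the forecaster had in front of it. It saw the drawn structures, the bonds that change, the method and the medium. It saw no number from the calculation. I put myself in the same place and read the drawing.

The reactant `C=[C:6]1[NH:1][CH2:3][NH:8]O1` is a five-membered ring. Going round it I meet C6, an oxygen, N8, C3 and N1, and then C6 again. C6 also carries an exocyclic methylene group. The products are the imine `[CH2:3]=[NH:1]` and the three-membered ring `C=[C:6]1[NH:8]O1`. I can read the bond changes straight off. N8-C6 forms. N1-C6 breaks. C3-N8 breaks. C3-N1 rises to a double bond. The whole step, with labels, is `C=[C:6]1O[NH:8][CH2:3][NH:1]1>>[NH:1]=[CH2:3].C=[C:6]1O[NH:8]1`. The small ring keeps C6, the oxygen and N8. The pair N1 and C3 leaves.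

Now the forecast. The forecaster reasoned that the step would run uphill. It reasoned that a relaxed five-membered ring would be traded for a three-membered ring with an oxygen-nitrogen bond and an exocyclic double bond. It thought that the released imine would give back only some of that cost. From an uphill step the forecaster expected a late transition state. It expected the two breaking bonds to be well stretched there, and it expected the forming bond to be substantially developed. The forecaster thought that C6 would have to accept N8 while giving up N1. It thought that the alkene on C6 could offer no help, and that no strong donor or acceptor would ease the reorganisation. The forecaster guessed its barrier from these points. It also guessed a stretched length for each of the two breaking bonds.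

On to the computed geometry. The reacting atoms N1, C3, N8 and C6 form a ring of four atoms at the transition state. I take N1-C6, a bond that breaks. The optimised structure has an N1-C6 distance of 1.40 Å at the reactant end of the path. Next comes an N1-C6 distance of 2.05 Å at the transition state. The forecast of 2.00 Å for N1-C6 is 0.05 Å shorter than the calculated value and counts as a hit.

I move to C3-N8, the other bond that breaks. Its starting value is a C3-N8 distance of 1.47 Å at the reactant end of the path. The computed saddle point shows a C3-N8 distance of 1.67 Å at the transition state. On that length: the forecast of 2.05 Å for C3-N8 is 0.38 Å longer than the calculated value.

One bond is left, N8-C6, the new bond. At the saddle point I find an N8-C6 distance of 1.50 Å. Its end value is an N8-C6 distance of 1.39 Å at the product end of the path.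

Lengths tell me where the atoms are. I also want to know how the electrons are shared. For this, bond orders are Wiberg bond orders in the IAO basis and charges are IAO charges, at B3LYP-D3(BJ)/def2-SVP. The two breaking bonds come with a comparison: the bond order of N1-C6 at the transition state, 0.37, is smaller than that of C3-N8, 0.66. The new bond shows a bond order of 0.78 for N8-C6 at the transition state. The bond inside the leaving pair shows a bond order of 1.29 for C3-N1.

A look at the charges on the two nitrogens. The calculation starts N1 as N1 with a charge of -0.36 e at the reactant end of the path, and then has N1 with a charge of -0.58 e at the transition state. For the other nitrogen I read N8 with a charge of -0.23 e at the reactant end of the path, followed by N8 with a charge of -0.07 e at the transition state.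

How far has each bond come? N8-C6 has covered 77% of the way to its product bond order. N1-C6 has covered 67% of the way to its product bond order. C3-N8 has covered 35% of the way to its product bond order. For one pair the sequence is settled: along the path C3-N8 lags behind N8-C6. On the course as a whole, along the path the bonds change in one stage. I commit to one summary figure: on average the three forming and breaking bonds stand at 59% of their change in bond order at the transition state. As to where the saddle point sits on the path, the blind forecast that the transition state would be late does not hold: this is a central transition state.

Only the energies remain. From here on, energies are given in electronic energy at M06-2X/def2-TZVP//B3LYP-D3(BJ)/def2-SVP in the gas phase, unless something else is named, and a barrier is counted from the minimum at the reactant end of the path. For the step from end to end the calculation finds a reaction energy in electronic energy between the minima at the two ends of the path at M06-2X/def2-TZVP//B3LYP-D3(BJ)/def2-SVP in the gas phase that comes to 44.1 kcal/mol. The climb to the saddle point comes out as a 95.7 kcal/mol barrier in electronic energy above the minimum at the reactant end of the path at M06-2X/def2-TZVP//B3LYP-D3(BJ)/def2-SVP in the gas phase. Against that number, the blind forecast of 48.0 kcal/mol for the barrier in electronic energy above the minimum at the reactant end of the path at M06-2X/def2-TZVP//B3LYP-D3(BJ)/def2-SVP in the gas phase lies 47.7 kcal/mol under the calculated value.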